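Note to self, start with what hangs on the atoms that react, straight from the drawing: `O=[C:3]=[CH2:8].CC(Cl)=[C:7]=[O:5]>>C/C(Cl)=[C:7]1\[CH2:8][C:3](=O)[O:5]1`. The step drawn here, read from left to right, is a [2+2] cycloaddition of two ketenes to a 4-alkylidene beta-lactone (the diketene type).

The left partner, `[CH2:8]=[C:3]=O`, is the parent ketene: C8 is a methylene end carrying two hydrogens and nothing else, and C3 is the central ketene carbon, doubly bonded to C8 on one side and to its own carbonyl oxygen on the other. The second partner, `CC(Cl)=[C:7]=[O:5]`, is a ketene whose end carbon bears a methyl group and a chlorine. That end carbon has no label. It stands next to C7, the central carbon of this ketene, and C7 is doubly bonded to O5. Methyl and chlorine therefore sit one bond away from C7, on neither of the two atoms of the parent ketene.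

Four labelled atoms take part, two from each molecule. The new carbon-carbon bond C8-C7 forms between the methylene end of the parent ketene and the central carbon of the substituted one. The new carbon-oxygen bond C3-O5 forms between the central carbon of the parent ketene and the oxygen of the substituted one. C8-C3 drops to a single bond, and C7-O5 drops to a single bond. The carbonyl on C3 and the double bond from C7 to the carbon with methyl and chlorine are drawn on both sides of the arrow.

The product holds a four-membered ring of C7, C8, C3 and O5. C3 now bears the ring oxygen beside its carbonyl oxygen, C8 is a ring methylene, and C7 bears O5 and the exocyclic double bond.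

Gas phase, electronic energies, barriers from the separated molecules; the geometries come from B3LYP-D3(BJ)/def2-SVP. 20.5 kcal/mol at B3LYP/def2-SVP, 15.9 kcal/mol at B3LYP-D3(BJ)/def2-SVP: this step's barrier moves by -4.6 kcal/mol between the two. In its class, 266 steps computed alike, the same change comes to -6.1 kcal/mol in the median and to between -7.6 kcal/mol and -4.8 kcal/mol in eight of ten: this step lies over the upper end of that span. A next step of this class computed alike: its barrier at B3LYP/def2-SVP plus the class's median, give or take 1.5 kcal/mol, is what to expect at B3LYP-D3(BJ)/def2-SVP: it held in eight of ten or more of these steps. Tried on this step: 14.4 kcal/mol expected, 15.9 kcal/mol found at B3LYP-D3(BJ)/def2-SVP: off by 1.5 kcal/mol, inside the allowance.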